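`C/[CH:9]=[S+:3]/[O-:4].CO[CH:7]=[CH2:2]`

Five reacting atoms form the ring at the saddle point of this endo step: C9, S3, O4, C7 and C2. They come from two molecules. In `C/[CH:9]=[S+:3]/[O-:4]`, C9 carries a methyl group and a double bond to S3, which bears a positive formal charge and holds O4, with the negative formal charge. In `[CH2:2]=[CH:7]OC`, C7 carries the methoxy group and a double bond to the methylene end C2.

Which bonds does the ring have to change? C9-C2 forms and O4-C7 forms, and these two new bonds close `CO[C@H:7]1[CH2:2][C@@H:9](C)[S:3][O:4]1`. C9-S3 drops to a single bond. C2-C7 drops to a single bond as well.

Where does the geometry of this saddle point come from? It was optimised at B3LYP-D3(BJ)/def2-SVP, as were the minima on both sides. Each other level here is a single point on those geometries: one has another functional on the same basis set, and one has that functional on another basis set.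

How far does the barrier differ from level to level, and how high is it at each? From here on, energies are given in electronic energy at B3LYP-D3(BJ)/def2-SVP in the gas phase, unless something else is named, and a barrier is counted from the separated molecules.

Take the change of functional alone. Going from B3LYP-D3(BJ)/def2-SVP to PBE0-D3(BJ)/def2-SVP//B3LYP-D3(BJ)/def2-SVP, in electronic energy in the gas phase, moves the barrier, counted from the separated molecules, by 0.3 kcal/mol, which counts as about the same.

Now the level that changes the basis set too. Going from B3LYP-D3(BJ)/def2-SVP to PBE0-D3(BJ)/def2-TZVP//B3LYP-D3(BJ)/def2-SVP, in electronic energy in the gas phase, raises the barrier, counted from the separated molecules, by 7.2 kcal/mol.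

That settles the shifts. What are the barriers themselves? On the geometries optimised at B3LYP-D3(BJ)/def2-SVP, the saddle point's and those of the minima on both sides, the barrier in electronic energy above the separated molecules in the gas phase comes to 3.6 kcal/mol at B3LYP-D3(BJ)/def2-SVP, 3.3 kcal/mol at PBE0-D3(BJ)/def2-SVP and 10.8 kcal/mol at PBE0-D3(BJ)/def2-TZVP.

What lies between the two sides of the reaction? The calculation gives a -49.2 kcal/mol reaction energy in electronic energy between the separate, relaxed molecules of the two sides at B3LYP-D3(BJ)/def2-SVP in the gas phase. Next comes a -56.1 kcal/mol reaction energy in electronic energy between the separate, relaxed molecules of the two sides at PBE0-D3(BJ)/def2-SVP//B3LYP-D3(BJ)/def2-SVP in the gas phase. The remaining single point brings a -38.9 kcal/mol reaction energy in electronic energy between the separate, relaxed molecules of the two sides at PBE0-D3(BJ)/def2-TZVP//B3LYP-D3(BJ)/def2-SVP in the gas phase.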